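`C=C(C)[CH:2](O)[C-:4]=[NH2+:6]`

Student: From this one starting structure, which group moves over to C4, and how high is each barrier?

Let us begin with what the drawing shows. The starting structure is `C=C(C)[CH:2](O)[C-:4]=[NH2+:6]`. C4 carries a formal negative charge and is joined by a double bond to N6, which carries two hydrogens and a formal positive charge. Next to C4 sits C2, and C2 holds three further things: a hydroxyl group, the hydrogen H2, and the isopropenyl group. In the labelling of the other path, `C=[C:1](C)[CH:2](O)[C-:4]=[NH2+:6]`, the carbon of that group which is attached to C2 is called C1; it also bears a methyl group and a methylene end.

Here is the fork. On path 2 the hydrogen moves: C2-H2 breaks and C4-H2 forms, giving `C=C(C)/[C:2](O)=[CH:4]/[NH2:6]`. On path 1 the isopropenyl carbon moves: C1-C2 breaks and C4-C1 forms, giving `C=[C:1](C)/[C:4]([NH2:6])=[CH:2]/O`. In either case the reacting atoms make a ring of three atoms at the transition state. In both drawn products the charges are gone, the nitrogen is a plain amino group, and a double bond joins C2 and C4.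

What would one expect from the structures alone? The forecaster pictured C4 as a carbene centre bearing an amino group. It reasoned that a hydrogen, being small and round, could bridge the two carbons with slight distortion. It thought that C4 would act as an internal base on a bond already polarised by the hydroxyl group. The forecaster argued that the isopropenyl group would have to bridge through its trigonal carbon, that this would distort the alkene, and that a strong carbon-carbon bond would be given up for one still incomplete. It held that help from the pi system should count for less than the ease of moving a hydrogen. The hydrogen shift was therefore expected to have the lower barrier, by a clear gap.

Now follow each path to its saddle point, starting with the hydrogen shift. For the geometry, C4-H2 at the transition state of path 2, 1.34 Å, and C2-H2, 1.35 Å, are about the same. A word on terms: by bond order is meant the Wiberg bond order in the IAO basis, at B3LYP-D3(BJ)/def2-SVP. By that yardstick on average the two forming and breaking bonds stand at 49% of their change in bond order at the transition state of path 2, and the calculation gives a synchronicity of 0.92 at the transition state of path 2.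

Turn to the carbon shift. The calculation gives C4-C1 at 1.70 Å and C1-C2 at 1.71 Å at the transition state of path 1. Here on average the two forming and breaking bonds stand at 46% of their change in bond order, and C4-C1 is further along than C1-C2 at the transition state of path 1.

Then the heights. A convention is needed: unless something else is named, an energy here is an electronic energy at ωB97M-V/def2-TZVP on geometries from B3LYP-D3(BJ)/def2-SVP in the gas phase, and a barrier is counted from the minimum at the reactant end of the path. On which path costs what, the blind forecast that path 2 would have the lower barrier holds: the barrier in electronic energy above the minimum at the reactant end of the path at ωB97M-V/def2-TZVP//B3LYP-D3(BJ)/def2-SVP in the gas phase on path 1, 32.0 kcal/mol, is higher than that on path 2, 23.0 kcal/mol. The calculation finds that the barrier in electronic energy above the minimum at the reactant end of the path at ωB97M-V/def2-TZVP//B3LYP-D3(BJ)/def2-SVP in the gas phase of path 2 lies 9.0 kcal/mol below that of path 1. As the verdict, path 2 is favoured over path 1, of the paths computed. On the size of the difference, the blind forecast of 8.0 kcal/mol for the gap by which path 2 would lie below the other, both barriers taken in electronic energy above the minimum at the reactant end of the path at ωB97M-V/def2-TZVP//B3LYP-D3(BJ)/def2-SVP in the gas phase, came out 1.0 kcal/mol too small, which counts as a hit.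

What lies at the far end of each path? For the hydrogen shift the calculation gives a reaction energy on path 2 of -33.3 kcal/mol in electronic energy between the minima at the two ends of the path at ωB97M-V/def2-TZVP//B3LYP-D3(BJ)/def2-SVP in the gas phase. For the carbon shift it gives a reaction energy on path 1 of -34.3 kcal/mol in electronic energy between the minima at the two ends of the path at ωB97M-V/def2-TZVP//B3LYP-D3(BJ)/def2-SVP in the gas phase.

Finally, what sets the two saddle points apart? On their place along the path, the transition state is central in both paths. On how far the bonds have come, the mean share of their change in bond order that the two forming and breaking bonds have made at the transition state of path 1, 46%, and that at the transition state of path 2, 49%, are about the same. On how evenly the bonds change, the synchronicity at the transition state of path 2, 0.92, is larger than that at the transition state of path 1, 0.79.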